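At the reactant end of the path, before any bond has started to change, there is one molecule, `COC(=O)c1nnn(C2CC2)n1`. What is it built from? Its core is a five-membered ring of one carbon atom and four nitrogen atoms, and that ring carries two groups, a methyl ester and a cyclopropyl group.

What happens to this molecule in the step? The reaction is drawn as `COC(=O)[c:1]1[n:2][n:7][n:4](C2CC2)[n:8]1>>COC(=O)[C:1]#[N+:8][N-:4]C1CC1.[N:2]#[N:7]`.

The step drawn here, read from left to right, is a loss of dinitrogen from a 2,5-disubstituted tetrazole to a nitrile imine.

Which atom is which? Going round the ring from the carbon, the labels run C1, N2, N7, N4, N8, and N8 is bonded back to C1. The ring therefore holds the bonds C1-N2, N2-N7, N7-N4, N4-N8 and N8-C1.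

What sits on the reacting atoms? C1 bears the ester group, through the carbonyl carbon of that group. N4 bears the cyclopropyl group, through one of its carbon atoms. N2, N7 and N8 carry no substituent. N8 stands between the two substituted atoms and is bonded to both of them, while N2 and N7 form the adjacent pair on the other side of the ring.

Which bonds break? There are two: C1-N2 breaks, and N4-N7 breaks. These are exactly the two bonds that tie the pair N2 and N7 to the rest of the ring. Does any new bond form between atoms that were apart? The drawing marks none: every pair of atoms bonded in the products is already bonded in the reactant.

What is left at the end? N2 and N7 stay bonded to each other and leave as `N#N`, joined by a triple bond. The remainder is `COC(=O)[C:1]#[N+:8][N-:4]C1CC1`, a chain that runs from C1 through N8 to N4. As drawn, C1 and N8 are joined by a triple bond, N8 and N4 by a single bond, N8 has a formal positive charge and N4 a formal negative charge. The ester group is still on C1 and the cyclopropyl group is still on N4.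

Where along this path does the saddle point lie, and where does that place the step among others of its class?

A bond's progress is the share made of its change in Wiberg bond order from end to end of the path; the energies, electronic, in the gas phase, at B3LYP-D3(BJ)/def2-SVP, count from the minimum at the reactant end of the path. 40.0 kcal/mol up to the saddle point, +18.6 kcal/mol from end to end of the path. The saddle point has C1-N2 at 1.80 Å (bond order 0.49) and N4-N7 at 2.35 Å (bond order 0.21). At the saddle point the two breaking bonds have come 74% of their way on the mean; its class, 328 steps computed alike, has a median of 68%, with eight of ten from 67% to 71%: this step lies over the upper end of that span. Of these steps the half with a reaction energy of +20.2 kcal/mol or under has its saddle points at a median of 68%, the other half at 68%: within a point of each other: in this class the two halves do not part; this step is of the less uphill half. Beside two other classes computed alike, from the most downhill on, each with its median reaction energy and the median of how far the bonds have come at its saddle points: 101 steps of the kind a gas-phase shift of a hydrogen from oxygen to silicon within the Lewis adduct of a silylene with a single water or alcohol molecule, the second half of the insertion into the O-H bond: -55.2 kcal/mol, 60%; 1,493 steps of the kind a 1,3-dipolar cycloaddition of a nitrile oxide to an alkene: -34.6 kcal/mol, 26%; this step's own class, 328 steps: +20.2 kcal/mol, 68%. A next step of this step's class has 3 points to allow for around the class's median: eight of ten or more of its steps keep within that. At the more reliable ωB97M-V/def2-TZVP the median reaction energy for the 1,3-dipolar cycloaddition of a nitrile oxide to an alkene would be about -45 kcal/mol in place of -34.6 kcal/mol.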